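Bonds to make and break in `CO[C:2](=[O:5])[N-:6][N+:1]#[C:3]C[Si](C)(C)C>>CO[c:2]1[o:5][c:3](C[Si](C)(C)C)[n:1][n:6]1`: C3-O5 forms. Nothing is cut outright, but the drawn bonds around it get reshuffled. C2-O5, the carbonyl double bond, drops to a single bond. N6-C2 gains double-bond character. C3-N1, drawn triple in the reactant, ends up as a ring bond.

Reading the atoms off the drawing: C2 carries the methoxy group and O5, N6 links C2 to N1, and C3 carries the trimethylsilylmethyl group. The reactant has a positive formal charge on N1 and a negative one on N6. C3-O5 joins the two ends of the chain O5, C2, N6, N1, C3. The product has a five-membered ring and no formal charges.

The step drawn here, read from left to right, is a ring closure of an N-acyl nitrile imine to a 1,3,4-oxadiazole. The ring closes through the carbonyl oxygen of the alkoxycarbonyl group on nitrogen, not through that group's alkoxy oxygen.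

Open for me now: how high is the saddle point above the reactant? Does that height move from one kind of energy to the next? And where does the path end?

Ground rules for these notes: the level is ωB97M-V/def2-TZVP//B3LYP-D3(BJ)/def2-SVP in the gas phase and the energies are given in electronic energy, unless something else is named; a barrier is counted from the reactant at its lowest located minimum. The step has a barrier of 8.7 kcal/mol at ωB97M-V/def2-TZVP//B3LYP-D3(BJ)/def2-SVP in the gas phase, in electronic energy, above the reactant at its lowest located minimum.

Now up the ladder, one kind of energy at a time. Zero-point energy comes next, and the step has a barrier of 8.3 kcal/mol at ωB97M-V/def2-TZVP//B3LYP-D3(BJ)/def2-SVP in the gas phase, in electronic energy with zero-point energy, above the reactant at its lowest located minimum. Going from electronic energy to electronic energy with zero-point energy at B3LYP-D3(BJ)/def2-SVP in the gas phase moves the barrier, counted from the reactant at its lowest located minimum, by 0.4 kcal/mol, which counts as about the same.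

Then enthalpy, where the calculation gives a barrier of 7.6 kcal/mol at ωB97M-V/def2-TZVP//B3LYP-D3(BJ)/def2-SVP in the gas phase, in enthalpy, above the reactant at its lowest located minimum. Going from electronic energy to enthalpy at B3LYP-D3(BJ)/def2-SVP in the gas phase lowers the barrier, counted from the reactant at its lowest located minimum, by 1.1 kcal/mol.

The free energy of activation is the gap in Gibbs free energy between the saddle point and the reactant at a given temperature and standard state, that is, the enthalpy of activation minus temperature times the entropy of activation. For this step the harmonic treatment yields a barrier of 9.4 kcal/mol at ωB97M-V/def2-TZVP//B3LYP-D3(BJ)/def2-SVP in the gas phase, in free energy (harmonic, 1 atm), above the reactant at its lowest located minimum. Going from electronic energy to free energy (harmonic, 1 atm) at B3LYP-D3(BJ)/def2-SVP in the gas phase moves the barrier, counted from the reactant at its lowest located minimum, by 0.7 kcal/mol, which counts as about the same.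

What happens when the low modes are handled differently? The step then has a barrier of 9.0 kcal/mol at ωB97M-V/def2-TZVP//B3LYP-D3(BJ)/def2-SVP in the gas phase, in free energy (low modes after Grimme, 1 atm), above the reactant at its lowest located minimum. Going from electronic energy to free energy (low modes after Grimme, 1 atm) at B3LYP-D3(BJ)/def2-SVP in the gas phase moves the barrier, counted from the reactant at its lowest located minimum, by 0.3 kcal/mol, which counts as about the same.

Last on the list is the standard state. Switching it leaves the harmonic treatment with a barrier of 9.4 kcal/mol at ωB97M-V/def2-TZVP//B3LYP-D3(BJ)/def2-SVP in the gas phase, in free energy (harmonic, 1 M), above the reactant at its lowest located minimum and the low-mode treatment with a barrier of 9.0 kcal/mol at ωB97M-V/def2-TZVP//B3LYP-D3(BJ)/def2-SVP in the gas phase, in free energy (low modes after Grimme, 1 M), above the reactant at its lowest located minimum.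

So where does the step lead? The step has a -27.0 kcal/mol reaction energy at ωB97M-V/def2-TZVP//B3LYP-D3(BJ)/def2-SVP in the gas phase, in electronic energy, between the minima at the two ends of the path. It also shows a -17.7 kcal/mol reaction energy at B3LYP-D3(BJ)/def2-SVP in the gas phase, in electronic energy, between the minima at the two ends of the path.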